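Start at the reactant end of the path, where every bond is still as drawn: `COC(=O)CCC(=O)N=[N+]=[N-]`, which with labels on the reacting atoms is `COC(=O)C[CH2:3][C:6](=O)[N:9]=[N+:1]=[N-:5]`. Reading along the chain from the left, there is a methyl ester group, then a methylene carbon, then C3, a second methylene carbon, then the carbonyl carbon C6, and then the azide chain N9, N1, N5. C6 carries its carbonyl oxygen, C3 and N9, so this molecule is an acyl azide. N1 bears the formal plus charge and N5 the formal minus charge, while N9 is neutral and doubly bonded to N1.

The whole step as drawn: `COC(=O)C[CH2:3][C:6](=O)[N:9]=[N+:1]=[N-:5]>>COC(=O)C[CH2:3][N:9]=[C:6]=O.[N:1]#[N:5]`. The step drawn here, read from left to right, is a Curtius rearrangement.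

Now the bookkeeping, for my own later use. The right side holds two molecules, `COC(=O)C[CH2:3][N:9]=[C:6]=O` and `[N:1]#[N:5]`: an isocyanate that keeps the ester chain, and dinitrogen. Three bonds are made or broken. C3-N9 forms, a new bond between the methylene carbon and the nitrogen attached to C6. C3-C6 breaks, which takes the chain off the carbonyl carbon. N9-N1 breaks, and that sets N1 and N5 free as the dinitrogen molecule. Two further bonds are neither made nor broken but change order in the same step: C6-N9 rises to a double bond, and N1-N5 rises to a triple bond.

So C3 swaps its partner, C6 for N9. C6 keeps its oxygen and keeps N9, and in the product it is bonded to just those two atoms, each by a double bond. The formal charges of the azide chain are gone on the right, where both molecules are drawn neutral.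

What sits at the reacting atoms? C3 bears two hydrogens and the neighbouring methylene carbon, and one methylene carbon separates C3 from the ester carbonyl carbon. The ester group itself has no bond in the changes above; it rides along unchanged from reactant to product. C6 bears the carbonyl oxygen, and N9 bears nothing but the atoms of the azide chain and C6.

At B3LYP-D3(BJ)/def2-SVP in the gas phase: electronic energies, counted from the minimum at the reactant end of the path; a bond's progress is the share made of its change in Wiberg bond order between the path's two ends. The barrier comes to 38.0 kcal/mol, the reaction energy to -45.9 kcal/mol. The saddle point has C3-N9 at 2.18 Å (bond order 0.17), C3-C6 at 1.60 Å (bond order 0.77) and N9-N1 at 1.83 Å (bond order 0.44). 36%: so far, on the mean, the three forming and breaking bonds have come at the saddle point; over 165 steps of the class, computed alike, the median is 35%, and the middle eight tenths run from 33% to 36%: this step lies at the upper edge of that span, within a point of its end. Of these steps the half with a reaction energy of -47.7 kcal/mol or under has its saddle points at a median of 35%, the other half at 35%: within a point of each other: in this class the two halves do not part; this step is of the less downhill half. Three classes computed alike, in the order of their median reaction energies, each with that median and with the median of how far the bonds have come at its saddle points: this step's own class, 165 steps: -47.7 kcal/mol, 35%; 195 steps of the kind a rearrangement of an isocyanide to a nitrile: -19.3 kcal/mol, 61%; 42 steps of the kind a Chugaev elimination: +2.6 kcal/mol, 45%. Eight of ten or more of the steps of this step's class keep within 2 points of its median; allow for as much on a next step of the class. With the geometries unchanged, a better level, ωB97M-V/def2-TZVP, gives this step a barrier of 29.7 kcal/mol and a reaction energy of -53.4 kcal/mol. At ωB97M-V/def2-TZVP the median reaction energy for this step's class would be about -56 kcal/mol in place of -47.7 kcal/mol.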